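Which bonds have to be made, and which have to change, in `CC(=O)/[CH:3]=[N+:5](/C)[O-:1].c1coc([C:4]#[N:6])n1>>CC(=O)[C@@H:3]1[N:5](C)[O:1][C:4](c2ncco2)=[N:6]1`? As drawn, from left to right, this step is a 1,3-dipolar cycloaddition of a nitrone to a nitrile. Start with the new bonds, and you will count two: C3-N6 and O1-C4. Each joins an atom of one molecule to an atom of the other.

Now look at the nitrone. What is it built from? C3 carries one hydrogen and an acetyl group, and it is double-bonded to N5. N5 bears a methyl group and O1. N5 carries the formal positive charge, and O1 carries the formal negative charge. So this molecule brings three atoms to the reaction: C3, N5 and O1.

And the partner? In the nitrile, C4 and N6 share a triple bond. C4 carries an oxazole ring, attached through the ring carbon that stands between the ring oxygen and the ring nitrogen. N6 is the terminal atom and bears nothing else. No atom of the oxazole ring belongs to a bond that changes.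

Which atom of the nitrone meets which atom of the nitrile? C3 meets N6, and O1 meets C4. C3-N5 drops to a single bond, and N6-C4 drops from a triple bond to a double bond.

What is new in the product? It is one neutral molecule with a new ring, closed through C3, N6, C4, O1 and N5. In that ring, C3 keeps its hydrogen and acetyl group, N5 its methyl group and C4 its oxazole ring.

B3LYP-D3(BJ)/def2-SVP, gas phase, for energies, geometries and harmonic frequencies alike; in this class two molecules meet at the saddle point, and both barriers count from the separated molecules. Added here is the change in zero-point energy, the energy that a molecule's vibrations keep even at absolute zero. A correction of +0.8 kcal/mol leads from 12.1 kcal/mol in electronic energy to 12.9 kcal/mol with zero-point energy. Over 49 counted reactions of the class: a median of +1.5 kcal/mol, +1.1 kcal/mol to +1.7 kcal/mol for four in five. What to try on a further reaction of the class: add 1.5 kcal/mol, allow a margin of 0.4 kcal/mol; at least four cases in five stayed inside that. This reaction's own sum, 13.6 kcal/mol, misses the computed 12.9 kcal/mol by 0.7 kcal/mol: outside the margin.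

How often such an estimate holds was counted on some computed cases of the class; for further cases it may hold less often.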